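`COC(=O)c1ccc([C@@H:6]2[CH:7]=[CH:9][CH2:11][CH:10]=[CH:3]2)cc1`

Start with the bonds to be made and broken, H6-H11 on one side, H6-C6 and C11-H11 on the other, and read them off the reaction as drawn: `COC(=O)c1ccc([C@@H:6]2[CH:7]=[CH:9][CH2:11][CH:10]=[CH:3]2)cc1>>COC(=O)c1ccc(-[c:6]2[cH:7][cH:9][cH:11][cH:10][cH:3]2)cc1.[H][H]`. The step drawn here, read from left to right, is a loss of dihydrogen from a cyclohexa-1,4-diene to an arene. What is the reactant? Its six-membered ring runs C6, C7, C9, C11, C10, C3, with double bonds at C7-C9 and C10-C3. You can see that C6 and C11 stand opposite each other in that ring, with C7 and C9 on one path between them and C3 and C10 on the other. What sits at C6? H6, and a benzene ring that carries a methyl ester group at the position opposite its link to C6. And at C11? Two hydrogens, of which H11 is one, which makes C11 a methylene carbon. Which bonds go? H6-C6 breaks and C11-H11 breaks, and H6-H11 forms, the new bond of dihydrogen, the second product. What becomes of the ring? The other product is a biphenyl with the ester group on one of its rings, and C6 carries the single bond between the two rings and no hydrogen. Each of C6-C7, C6-C3, C9-C11 and C11-C10, a single bond in the diene, gains double-bond character in the new arene ring, and C7-C9 and C10-C3 become bonds of that same ring. The level is B3LYP-D3(BJ)/def2-SVP throughout, and the kind of energy is electronic; the structures are the gas-phase ones throughout, and a solvent model is laid on them in single-point calculations; as its zero a barrier has the reactant at its lowest located minimum. The barrier of this step is 44.9 kcal/mol in a conductor-like polarizable continuum model of acetonitrile, 45.1 kcal/mol in the SMD (solvation model based on density) continuum model of acetonitrile; that makes a shift of +0.2 kcal/mol. Among the steps counted for the class, 117 in all, the barrier shifts by a median of +0.3 kcal/mol, in eight of ten steps by +0.2 kcal/mol to +0.3 kcal/mol; this step, itself counted, lies at the lower edge of that span. With a further step of the class in view, the estimate of the barrier in the SMD model of acetonitrile is the value in the conductor-like model of acetonitrile plus 0.3 kcal/mol, the margin being 0.1 kcal/mol, the farthest that the span runs from its median; the margin speaks of the shift alone and leaves open whether either model is right. Worked through for this step, 44.9 kcal/mol plus 0.3 kcal/mol equals 45.2 kcal/mol, and the calculation in the SMD model of acetonitrile has 45.1 kcal/mol, so that 0.1 kcal/mol lies between the two, inside the margin; without the 0.3 kcal/mol of the rule the gap is 0.2 kcal/mol.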